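A: Which groups sit next to the metal in this step?

B: Here it is. `CC(C)c1ccc(-n2c(=O)oc3cc[c:4]([I:2])cc3c2=S)cc1.[Cu:1]<-1(<-[n]2ccccc2-c2[n]1cccc2)[N:3]1CCCC1=O>>[Cu:1]<-1(<-[n]2ccccc2-c2[n]1cccc2)([N:3]1C(=O)CCC1)([I:2])[c:4]1ccc2oc(n(c(=S)c2c1)-c1ccc(cc1)C(C)C)=O`. At the start Cu1 carries bipyridine and a deprotonated pyrrolidinone. N3 is the ring nitrogen of that lactam, bonded to Cu1 and to the carbonyl carbon of the ring. I2 sits on C4, a carbon of a benzene ring. That benzene ring is fused to a further ring holding a carbonyl, a thiocarbonyl and a ring oxygen, and the nitrogen of that ring carries an isopropylphenyl group.

A: What kind of step is this?

B: The change drawn is an oxidative addition of an aryl halide to a neutral copper complex. As drawn, Cu1-C4 and Cu1-I2 form while C4-I2 breaks. OrbMol v2 (a neural network potential) supplied both geometries and energies.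

A: How do the partners stand at the start?

B: The two drawn molecules form one complex at the start. At the start the aryl halide lies beside the complex and is not bound to Cu1, so the barrier holds its whole approach.

A: The forecaster was given the structures, the type of step, the method and a remark on the start, and no number. The forecaster reasoned that the neutral copper centre was electron-rich, with the deprotonated lactam nitrogen lifting its filled levels and the chelating ligand supporting the metal as it gave up electrons. It judged that those filled d orbitals could push into the carbon–iodine antibonding orbital. It read the fused ring with its carbonyl and thiocarbonyl as electron-poor, a feature that would lower that antibonding orbital and ease the attack a little, while the ring oxygen offered little donation against it. The weak carbon–iodine bond led it to picture one concerted saddle point shared by carbon, iodine and metal. Against this it set the cost of the oxidised metal: a crowded product, a metal giving up its stable filled shell, and a start held together by dispersion contact. It concluded that the new bonds to Cu1 would only partly repay the broken one, leaving the step uphill. For an uphill step it expected a late saddle point, with Cu1-C4 nearly formed and C4-I2 well stretched.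

B: What did the calculation give?

A: OrbMol v2 aims to copy ωB97M-V/def2-TZVPD; a small network trained at that level on similar steps corrected the electronic energies. The complex was taken as a singlet throughout. The electronic energies hold no zero-point energy. Energies are gas-phase electronic energy, counted from the starting form. The path crosses a saddle point 30.0 kcal/mol above the start. A single conformer and arrangement of the partners was followed, and a lower one is not ruled out. On the barrier the forecaster gave 23.0 kcal/mol, which is 7.0 kcal/mol too low. The step ends 28.1 kcal/mol above its start. The guess for end minus start, 13.0 kcal/mol, came out 15.1 kcal/mol too low. The end form faces a barrier of 1.9 kcal/mol for the way back. One barrier of the step, forward or back, is near the method's error.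

B: How do the distances around the metal run?

A: Cu1-C4 is 2.01 Å in the transition structure and 1.90 Å after the step. The guess for Cu1-C4 in the transition state, 2.00 Å, came out 0.01 Å too short. C4-I2 is 2.09 Å before the step, 2.49 Å in the transition structure and 2.98 Å after the step. For C4-I2 at the saddle point the guess was 2.38 Å, 0.11 Å too short. Cu1-I2 goes from 2.50 Å at the saddle point to 2.48 Å after the step. Cu1-N3 is 1.98 Å at the saddle point and 1.91 Å after the step.

B: And the angles at Cu1?

A: At the transition state the angle C4-Cu1-I2 is 66°, after the step 85°. The angle N3-Cu1-C4 passes from 96° in the transition structure to 87° after the step.

B: The earlier and later steps of the cycle were not computed. At the end of this step one nitrogen of the chelating ligand is held only loosely by copper.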